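In `CC(C)[BH-:5](C(C)C)[N+:9](C)=[CH2:1]>>CC(C)[B:5](C(C)C)[N:9](C)[CH3:1]` one bond has to be made, H5-C1, and one has to be broken, B5-H5. The step drawn here, read from left to right, is a hydride shift from boron to carbon in the Lewis adduct of a borane and an imine. The step starts from the Lewis adduct of the borane and the imine, and the B-N bond stays; the saddle point and the path are computed here for that adduct alone, in the gas phase. On the left stands one molecule with two formal charges, minus on B5 and plus on N9. B5 has four neighbours: two isopropyl groups, H5 and N9. N9 bears a methyl group, is joined to B5 by a single bond and to C1 by a double bond, and so counts four bonds. C1 is a methylene end with two hydrogens. B5 and C1 share no bond on either side; N9 stands between them. On the right stands one neutral molecule with no formal charge on any atom. There B5 has three neighbours, the two isopropyl groups and N9, and the B5-H5 bond is lost. The new H5-C1 bond gives C1 a third hydrogen, and C1 is now a methyl carbon. C1-N9 drops to a single bond. N9 carries three single bonds, to B5 and to two methyl groups. All energies are electronic energies in the gas phase; one set of geometries, optimised at B3LYP-D3(BJ)/def2-SVP, serves both levels; a reaction energy is the difference between the reactant and the product, each at its lowest located minimum. For this step the calculation gives a reaction energy of -30.4 kcal/mol at B3LYP-D3(BJ)/def2-SVP and of -29.4 kcal/mol at B3LYP-D3(BJ)/def2-TZVP, a shift of +1.0 kcal/mol. Over 90 counted steps of this class, shifts run from +0.9 kcal/mol to +1.6 kcal/mol in eight cases of ten, with a median of +1.3 kcal/mol; among those counted, this step lies inside that span. For a further step in this class, the class's rule gives its reaction energy at B3LYP-D3(BJ)/def2-TZVP as the one at B3LYP-D3(BJ)/def2-SVP plus 1.3 kcal/mol; the margin is 0.4 kcal/mol (how far the span above reaches from its median); it is the shift's spread that the margin measures: how near either level comes to the true value is another matter. Applied to this step, the rule turns -30.4 kcal/mol into -29.1 kcal/mol (plus 1.3 kcal/mol); the value computed at B3LYP-D3(BJ)/def2-TZVP is -29.4 kcal/mol; the difference, 0.3 kcal/mol, is inside the margin.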